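In `C[C@@H:2](C(F)(F)F)[CH2:1][N+:8](C)(C)[O-:9]>>C[C:2](C(F)(F)F)=[CH2:1].C[N:8](C)[OH:9]`, H2-O9 forms, H2-C2 breaks and C1-N8 breaks. As drawn, from left to right, this step is a Cope elimination. The reactant `C[C@H:2]([CH2:1][N+:8](C)(C)[O-:9])C(F)(F)F` is an amine oxide. Its N8 carries two methyl groups, C1 and O9, with a formal positive charge on N8 and a formal negative charge on O9. C1 is a methylene carbon joined to N8 and to C2. C2 bears H2, a methyl group and a trifluoromethyl group, and it is a stereocentre as drawn. H2 and N8 therefore stand on neighbouring carbons. The product side has two neutral molecules. One is the alkene `[CH2:1]=[C:2](C)C(F)(F)F`, with C1 as its methylene end and C2 as its other alkene carbon, which is no stereocentre. The other is the hydroxylamine `C[N:8](C)[OH:9]`, in which O9 is bonded to N8 and to the former H2. H2 passes from C2 to O9, and H2-O9 is the new bond. C1-N8 is lost, and this cut separates the two product molecules. C2-C1 rises to a double bond. Neither N8 nor O9 bears a formal charge on the product side. Both levels are run on one set of geometries, from B3LYP-D3(BJ)/def2-SVP; by reaction energy is meant the difference between the separate, relaxed molecules of the two sides; the comparison is of electronic energies in the gas phase. At B3LYP-D3(BJ)/def2-SVP this step's reaction energy is 7.2 kcal/mol; at B3LYP-D3(BJ)/def2-TZVP it is 4.3 kcal/mol, a shift of -2.9 kcal/mol. Over 61 counted steps of this class, shifts run from -4.3 kcal/mol to -2.0 kcal/mol in eight cases of ten, with a median of -3.0 kcal/mol; this step, one of those counted, lies inside that span. For a further step of this class, take 3.0 kcal/mol off the value at B3LYP-D3(BJ)/def2-SVP, and the result estimates that step's reaction energy at B3LYP-D3(BJ)/def2-TZVP, usually to within 1.3 kcal/mol, as far as that span reaches from the median; what the margin covers is the shift's spread among the counted steps, not the error of either level. Worked on this step, 7.2 kcal/mol less 3.0 kcal/mol makes 4.2 kcal/mol; the calculation at B3LYP-D3(BJ)/def2-TZVP has 4.3 kcal/mol; the difference, 0.1 kcal/mol, is inside the margin.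

How often such an estimate holds was counted on some computed cases of the class; for further cases it may hold less often.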